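`C[C:3](=O)[O:8]/[CH:5]=[CH:1]\[CH:9]=[N:7]\c1cccc(Cl)c1>>C[C:3](=O)[N:7](c1cccc(Cl)c1)/[CH:9]=[CH:1]\[CH:5]=[O:8]`

`COC/[N:7]=[CH:9]/[CH:1]=[CH:5]\[O:8][C:3](C)=O>>COC[N:7](/[CH:9]=[CH:1]\[CH:5]=[O:8])[C:3](C)=O`

Taken from left to right as drawn, each of the two reactions is a 1,5-shift of an acyl group from oxygen to nitrogen.

The 3-chlorophenyl member and the methoxymethyl member share an acetyl group, with its carbonyl carbon C3, and a chain of five atoms: O8, C5, C1, C9 and N7. On the left-hand side of each, that chain begins as an enol acetate: C3 is bonded to O8, O8 is bonded to C5, and C5 and C1 are joined by a carbon-carbon double bond. C1 is joined to C9 by a single bond, and C9 and N7 are joined by the double bond of an imine. The right-hand side of each is an amide at N7 and an aldehyde at C5.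

In both members, N7-C3 forms and O8-C3 breaks. N7-C9 drops to a single bond, and C1-C5 drops to a single bond. C9-C1 rises to a double bond, and C5-O8 rises to a double bond.

The one group that differs is the group on N7. In the 3-chlorophenyl member it is a benzene ring, joined to N7 through a ring carbon, with its chlorine at the meta position. In the methoxymethyl member it is a methylene carbon joined to N7 and carrying a methoxy oxygen. In both members and on both sides, this group sits directly on N7, an atom whose bonds change.

Only the kind of energy changes; level and medium stay B3LYP-D3(BJ)/def2-SVP and the gas phase; lower means more negative or less positive, and a lower member is named only where the two differ by more than 1.0 kcal/mol; one definition serves both members: right-hand side less left-hand side, taken between the reactant and the product, each at its lowest located minimum; neither kind of energy has structures of its own: structures and harmonic frequencies are those of B3LYP-D3(BJ)/def2-SVP; zero-point correction means adding, for each molecule, the energy that its harmonic vibrations keep at absolute zero.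

For the reaction energy in electronic energy the calculation returns -1.5 kcal/mol for the 3-chlorophenyl member and -7.5 kcal/mol for the methoxymethyl member; the difference comes to 6.0 kcal/mol, and the lower value belongs to the methoxymethyl member.

The reaction energies in the zero-point-corrected energy are -1.1 kcal/mol (the 3-chlorophenyl member) and -6.7 kcal/mol (the methoxymethyl member): the methoxymethyl member is lower in reaction energy by 5.6 kcal/mol.

The difference, the methoxymethyl member's reaction energy less the 3-chlorophenyl member's, is itself a reaction energy: that of a formal exchange, the methoxymethyl member's reaction run forwards and the 3-chlorophenyl member's run backwards.

The step from electronic energy to the zero-point-corrected energy changes the reaction energy of the 3-chlorophenyl member by +0.4 kcal/mol and that of the methoxymethyl member by +0.8 kcal/mol; the difference between the two changes by 0.4 kcal/mol, from -6.0 kcal/mol to -5.6 kcal/mol.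

The count for this class covers 169 pairs built from 148 reactions: the median sizes are 0.8 kcal/mol for the shift of a reaction energy and 0.2 kcal/mol for the change of a difference; in eight pairs out of ten the change stays at 0.4 kcal/mol or less; for the 108 pairs that can be ranked in electronic energy, the ranking in the zero-point-corrected energy is the same in 103, reversed in none and too close to call in 5; this pair is one of the pairs counted for the class.

Given a further pair from this class, estimate the difference in the zero-point-corrected energy by the one in electronic energy; eight times out of ten the two lie within 0.4 kcal/mol; in 103 of the 108 ranked pairs the lower member stays the same; one reaction energy alone shifts by 0.8 kcal/mol in the median, at least double the 0.2 kcal/mol of a difference; the counts compare one setting with the other and give no verdict on the harmonic treatment.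

The rule, applied to this pair, misses by 0.4 kcal/mol, within the 0.4 kcal/mol allowed; in electronic energy as in the zero-point-corrected energy, the lower reaction energy belongs to the methoxymethyl member.

How often such an estimate holds was counted on some computed cases of the class; for further cases it may hold less often.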